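Good, look at the drawing with me and find what sits on the reacting atoms: `O=[C:8]1[CH2:2][C@:1](c2ccncc2)(C(F)(F)F)[O:6]1>>O=[C:8]=[CH2:2].FC(F)(F)[C:1](c1ccncc1)=[O:6]`. As drawn, from left to right, this step is a [2+2] cycloreversion of a beta-lactone to a ketene and a carbonyl compound.

The reactant, `O=[C:8]1[CH2:2][C@:1](c2ccncc2)(C(F)(F)F)[O:6]1`, holds a four-membered ring of three carbons and one oxygen. What sits on each ring atom? C1 carries a trifluoromethyl group and a pyridine ring, joined through the ring carbon opposite the pyridine nitrogen; with O6 and C2 that makes four different partners, and the drawing marks C1 as a stereocentre. C2 is a methylene group with two hydrogens, bonded to C1 and C8. C8 is the carbonyl carbon of the lactone, double-bonded to its exocyclic oxygen. O6 is the ring oxygen, bonded to C1 and C8.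

Which bonds are gone on the product side? Two bonds break: C2-C1 and O6-C8. Do you see any atom with a new partner? You do not. C2-C8 rises to a double bond, and C1-O6 rises to a double bond.

What stands on the right, then? One product is ketene, `O=[C:8]=[CH2:2]`, with C2 as its methylene end and C8 carrying two double bonds, one to C2 and one to its oxygen. The other is a ketone, `FC(F)(F)[C:1](c1ccncc1)=[O:6]`, with C1 as its carbonyl carbon, bonded to O6, the trifluoromethyl group and the pyridine ring. This ketone has no stereocentre at C1.

The energies are electronic, in the gas phase; the geometries come from B3LYP-D3(BJ)/def2-SVP and stay the same at both levels; each reaction energy is taken between the separate, relaxed molecules of the two sides. For this step the calculation gives a reaction energy of 32.1 kcal/mol at B3LYP-D3(BJ)/def2-SVP and of 25.3 kcal/mol at B3LYP-D3(BJ)/def2-TZVP; that is a shift of -6.8 kcal/mol. In this class, with 167 steps counted, the shift has a median of -5.9 kcal/mol, eight of ten from -7.3 kcal/mol to -5.4 kcal/mol; among those counted, this step lies inside that span. Given a further step of the class, the estimate of the reaction energy at B3LYP-D3(BJ)/def2-TZVP is the value at B3LYP-D3(BJ)/def2-SVP less 5.9 kcal/mol; the margin is 1.4 kcal/mol (how far the span above reaches from its median); what the margin covers is the shift's spread among the counted steps, not the error of either level. On this step: 32.1 kcal/mol less 5.9 kcal/mol gives 26.2 kcal/mol, against 25.3 kcal/mol at B3LYP-D3(BJ)/def2-TZVP; the difference, 0.9 kcal/mol, is inside the margin. This step's reaction energy is better taken from ωB97M-V/def2-TZVP, which on the same geometries gives +33.3 kcal/mol.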